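`FC(F)(F)[C:9]1=[C:7](C(F)(F)F)[C@:8]2(c3ccncc3)O[C@H:3]1[CH:5]=[CH:4]2`

The bicycle has two bridgeheads joined through one oxygen: C8 carries a pyridyl ring, and C3 carries a hydrogen. C7 and C9, linked by a double bond, each bear a trifluoromethyl group, while C4 and C5, linked by the other double bond, bear only hydrogen. The reaction as drawn is `FC(F)(F)[C:9]1=[C:7](C(F)(F)F)[C@:8]2(c3ccncc3)O[C@H:3]1[CH:5]=[CH:4]2>>FC(F)(F)[c:9]1[c:7](C(F)(F)F)[c:8](-c2ccncc2)o[cH:3]1.[CH:4]#[CH:5]`. The step drawn here, read from left to right, is a retro-Diels-Alder loss of an alkyne from a 7-oxanorbornadiene to a furan. C8-C4 and C3-C5 break, and C4 and C5 leave as acetylene. The ring that holds the bridging oxygen with C3, C9, C7 and C8 becomes the furan. In the product, C8-C7 and C9-C3 gain double-bond character, C7-C9 drops to a single bond, and C5-C4 rises to a triple bond.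

The forecaster reasoned that the pyridyl ring at C8 would lower the barrier a little by accepting some radical character as C8-C4 stretched. Bare acetylene should be a poor leaving partner, since it has no substituents to stabilize it. The forecaster judged that opening the bicycle and gaining the furan would roughly offset the loss of two strong single bonds and the formation of unsubstituted acetylene. The forecaster concluded that the step would be uphill in electronic energy.

What follows is electronic energy at ωB97M-V/def2-TZVP on geometries from B3LYP-D3(BJ)/def2-SVP in the gas phase wherever nothing else is named, with each barrier counted from the reactant at its lowest located minimum. The climb to the saddle point comes to a barrier of 39.7 kcal/mol in electronic energy above the reactant at its lowest located minimum at ωB97M-V/def2-TZVP//B3LYP-D3(BJ)/def2-SVP in the gas phase. As to the height of that climb, the blind forecast of 37.0 kcal/mol for the barrier in electronic energy above the reactant at its lowest located minimum at ωB97M-V/def2-TZVP//B3LYP-D3(BJ)/def2-SVP in the gas phase came out 2.7 kcal/mol too low. Zero-point energy enters next, with a barrier of 36.8 kcal/mol in electronic energy with zero-point energy above the reactant at its lowest located minimum at ωB97M-V/def2-TZVP//B3LYP-D3(BJ)/def2-SVP in the gas phase. Enthalpy brings a barrier of 37.3 kcal/mol in enthalpy above the reactant at its lowest located minimum at ωB97M-V/def2-TZVP//B3LYP-D3(BJ)/def2-SVP in the gas phase. The harmonic treatment then yields a barrier of 36.9 kcal/mol in free energy (harmonic, 1 atm) above the reactant at its lowest located minimum at ωB97M-V/def2-TZVP//B3LYP-D3(BJ)/def2-SVP in the gas phase. The treatment of the low modes after Grimme brings a barrier of 36.5 kcal/mol in free energy (low modes after Grimme, 1 atm) above the reactant at its lowest located minimum at ωB97M-V/def2-TZVP//B3LYP-D3(BJ)/def2-SVP in the gas phase. The standard state of a free energy names the reference concentration, or pressure, at which each species is counted. The molar standard state brings a barrier of 36.9 kcal/mol in free energy (harmonic, 1 M) above the reactant at its lowest located minimum at ωB97M-V/def2-TZVP//B3LYP-D3(BJ)/def2-SVP in the gas phase. With the low-mode treatment on that standard state, the calculation arrives at a barrier of 36.5 kcal/mol in free energy (low modes after Grimme, 1 M) above the reactant at its lowest located minimum at ωB97M-V/def2-TZVP//B3LYP-D3(BJ)/def2-SVP in the gas phase.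

The minimum at the reactant end of the path is a starting point of its own, and from it the count gives a barrier of 39.7 kcal/mol in electronic energy above the minimum at the reactant end of the path at ωB97M-V/def2-TZVP//B3LYP-D3(BJ)/def2-SVP in the gas phase.

The path closes with a 10.7 kcal/mol reaction energy in electronic energy between the minima at the two ends of the path at ωB97M-V/def2-TZVP//B3LYP-D3(BJ)/def2-SVP in the gas phase. The geometry level shows a 6.8 kcal/mol reaction energy in electronic energy between the minima at the two ends of the path at B3LYP-D3(BJ)/def2-SVP in the gas phase. Full separation brings a 14.9 kcal/mol reaction energy in electronic energy between the separate, relaxed molecules of the two sides at ωB97M-V/def2-TZVP//B3LYP-D3(BJ)/def2-SVP in the gas phase. The blind forecast of 9.0 kcal/mol for the reaction energy in electronic energy between the separate, relaxed molecules of the two sides at ωB97M-V/def2-TZVP//B3LYP-D3(BJ)/def2-SVP in the gas phase came out 5.9 kcal/mol too low.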